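In `FC(F)[C:3]#[N+:4][S-:1].C1C[C:9](=[O:8])CCO1>>FC(F)[C:3]1=[N:4][S:1][C:9]2(CCOCC2)[O:8]1`, two bonds have to be made, C3-O8 and S1-C9, and the drawing has none broken outright. As drawn, from left to right, this step is a 1,3-dipolar cycloaddition of a nitrile sulfide to a carbonyl group.

On the left, the nitrile sulfide has a triple bond between C3 and N4, and N4 is bonded to S1; the formal charges are plus on N4 and minus on S1. C3 bears a difluoromethyl group, a carbon with two fluorines and one hydrogen. The other molecule is a six-membered cyclic ketone with one oxygen in the ring. Its carbonyl carbon C9, double-bonded to O8, is flanked by two methylene groups, and each of these leads on through a second methylene group to the ring oxygen.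

On the right, C3-N4 is drawn as a double bond, O8-C9 drops to a single bond, and neither N4 nor S1 carries a formal charge. The product holds two rings that share one carbon atom, a five-membered one and a six-membered one. The shared atom is C9, which bears S1 and O8 besides its two methylene groups. In the new ring, the atoms run C3, N4, S1, C9, O8 and back to C3, and the difluoromethyl group stays on C3.

Electronic energies in the gas phase are used throughout; reaction energies are differences between the separate, relaxed molecules of the two sides; only the level of the energy changes: the geometries are those of B3LYP-D3(BJ)/def2-SVP. This step's reaction energy reads -30.6 kcal/mol at B3LYP/def2-SVP and -38.7 kcal/mol at B3LYP-D3(BJ)/def2-SVP: a shift of -8.1 kcal/mol. For this class (63 counted steps), the shift has its median at -7.3 kcal/mol; -9.4 kcal/mol to -5.6 kcal/mol holds eight of ten; this step is among those counted and lies inside that span. On a further step of the class, its reaction energy at B3LYP/def2-SVP less 7.3 kcal/mol stands for the one at B3LYP-D3(BJ)/def2-SVP, usually to within 2.1 kcal/mol, as far as that span reaches from the median; it is the shift's spread that the margin measures: how near either level comes to the true value is another matter. Applied to this step, the rule turns -30.6 kcal/mol into -37.9 kcal/mol (less 7.3 kcal/mol); at B3LYP-D3(BJ)/def2-SVP the calculation gives -38.7 kcal/mol, 0.8 kcal/mol away, inside the margin.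

How often such an estimate holds was counted on some computed cases of the class; for further cases it may hold less often.

With the geometries unchanged, a better level, ωB97M-V/def2-TZVP, gives this step a reaction energy of -46.8 kcal/mol.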